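The question is how high the barrier of the step `C[C:4](=O)[C@@:7]1(C)[CH:1]=[CH:3][C:6](c2ccccc2F)=[CH:2]1>>C[C:4](=O)[C@H:2]1[C:7](C)=[CH:1][CH:3]=[C:6]1c1ccccc1F` lies and what its transition state looks like. The forecaster saw the drawn structures and the bonds that change, but it saw no number of the calculation. The structures themselves show this much. The ring of the reactant has five carbon atoms. The acetyl carbon C4 is bonded to the ring carbon C7, which also bears a methyl group, and the fluorophenyl group stands on C6. C4-C7 breaks and C4-C2 forms, so the acetyl group passes to the neighbouring ring carbon C2, which keeps its hydrogen. C7-C1 and C6-C3 rise to double bonds, while C2-C6 and C3-C1 drop to single bonds. The methyl group stays on C7 and the fluorophenyl group stays on C6. The step drawn here, read from left to right, is a [1,5]-sigmatropic shift of an acyl group around a cyclopentadiene ring.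

The forecaster reasoned that a carbonyl carbon is electron-poor and that its empty π orbital could accept density from the diene. Such a carbon should therefore pass over the ring edge more easily than an alkyl group. The forecaster thought that C7 would also benefit from turning into a planar centre. The forecaster expected a more delocalised diene in the product, with the aryl ring conjugated to it, and it concluded that the product should lie downhill. The forecaster inferred a definite height for the barrier from these points. At the transition state the forecaster pictured the acetyl carbon roughly midway between C7 and C2. The forecaster expected the forming bond C4-C2 to be a little longer than the breaking bond C4-C7, since the product should lie downhill. The forecaster concluded that the arrangement would be bridged and nearly symmetric, and that the position would be central.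

Now to the calculation, and to the energies first. Barriers are counted from the reactant at its lowest located minimum; unless something else is named they are given in electronic energy, in the gas phase, at ωB97M-V/def2-TZVP//B3LYP-D3(BJ)/def2-SVP. For this step the calculation gives a barrier of 20.6 kcal/mol in electronic energy above the reactant at its lowest located minimum at ωB97M-V/def2-TZVP//B3LYP-D3(BJ)/def2-SVP in the gas phase. The blind forecast of 22.0 kcal/mol for the barrier in electronic energy above the reactant at its lowest located minimum at ωB97M-V/def2-TZVP//B3LYP-D3(BJ)/def2-SVP in the gas phase was 1.4 kcal/mol too high, which counts as a hit. Between the two ends of the step lies a reaction energy of -4.7 kcal/mol in electronic energy between the separate, relaxed molecules of the two sides at ωB97M-V/def2-TZVP//B3LYP-D3(BJ)/def2-SVP in the gas phase.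

Next comes the structure at the top of the barrier, which has a single imaginary frequency of 495i cm-1. The motion along this mode divides between the two bonds named at the outset. C4-C2 makes up 49% of the stretching of the two forming and breaking bonds in the imaginary mode, and C4-C7 makes up 51% of the stretching of the two forming and breaking bonds in the imaginary mode.

The lengths of these two bonds come next, the breaking bond to begin with. Its path opens with a C4-C7 distance of 1.56 Å at the reactant end of the path, and the optimised structure of the transition state has a C4-C7 distance of 1.92 Å at the transition state. The forecast of 2.15 Å for C4-C7 was 0.23 Å too long. For the forming bond the path closes with a C4-C2 distance of 1.55 Å at the product end of the path, and the transition state has a C4-C2 distance of 1.94 Å at the transition state. The forecast of 2.25 Å for C4-C2 was 0.31 Å too long. Set side by side, C4-C2 at the transition state, 1.94 Å, and C4-C7, 1.92 Å, are about the same.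

Bond orders carry the account further. By bond order is meant the Wiberg bond order in the IAO basis, by charge the IAO charge, at B3LYP-D3(BJ)/def2-SVP. The two bonds that form and break have a C4-C2 bond order of 0.39 at the transition state and a C4-C7 bond order of 0.44. One pair of ring bonds shows a C7-C1 bond order of 1.27 and a C6-C3 bond order of 1.33. The other pair of ring bonds shows a C2-C6 bond order of 1.32 and a C3-C1 bond order of 1.49.

How far has each of the two main bonds come? C4-C2 has covered 42% of the way to its product bond order, and C4-C7 has covered 53% of the way to its product bond order. On average the two forming and breaking bonds stand at 47% of their change in bond order, and the calculation adds a synchronicity of 0.88 at the transition state. As to the character of the saddle point, the blind forecast that the transition state would be central holds: this is a central transition state.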